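`COC(OC)[C:6](=[O:1])[N-:7][N+:4]#[C:9]c1ccccc1`

Which bonds have to be made and broken? One bond has to be made, C9-O1, and none breaks outright: N7-C6, C9-N4 and C6-O1 each stay in place and change their order, as you can read from the reaction as drawn: `COC(OC)[C:6](=[O:1])[N-:7][N+:4]#[C:9]c1ccccc1>>COC(OC)[c:6]1[o:1][c:9](-c2ccccc2)[n:4][n:7]1`. As drawn, from left to right, this step is a ring closure of an N-acyl nitrile imine to a 1,3,4-oxadiazole.

Take the reactant, atom by atom. You begin at a carbon that carries two methoxy groups and one hydrogen. That carbon is attached to C6, the carbonyl carbon, and C6 is double-bonded to O1. C6 also holds N7, which bears the formal negative charge. N7 is bonded to N4, which bears the formal positive charge, and N4 is joined to C9 by a triple bond. C9 carries a phenyl ring as its one other substituent. Overall the molecule is neutral, with its two formal charges on neighbouring nitrogens. What does this chain offer you? Count along it: O1, C6, N7, N4, C9. That is five atoms in a row, with O1 at one end and C9 at the other.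

Now the changes. The two ends join, and C9-O1 forms as a new bond. What happens along the rest of the chain? C6-O1 drops to a single bond, N7-C6 rises to a double bond, and C9-N4 goes from the triple bond of the reactant to a double bond. What do you get? A five-membered ring free of formal charges, in which O1 links C6 and C9, with the dimethoxymethyl group on C6 and the phenyl ring on C9.

Electronic energies in the gas phase, barriers from the reactant at its lowest located minimum; both levels on geometries from B3LYP-D3(BJ)/def2-SVP. Between B3LYP-D3(BJ)/def2-SVP and B3LYP-D3(BJ)/def2-TZVP this step's barrier moves by 0.0 kcal/mol: from 5.7 kcal/mol to 5.7 kcal/mol. Among the 97 steps of its class computed alike the median move is -0.2 kcal/mol; between -0.9 kcal/mol and -0.1 kcal/mol lie eight of ten: this step lies over the upper end of that span. A small median move, -0.2 kcal/mol: what counts on a next step of this class computed alike is the allowance, 0.7 kcal/mol around the barrier at B3LYP-D3(BJ)/def2-SVP with the median added: it held in eight of ten or more of these steps. For this step the sum is 5.5 kcal/mol and the barrier at B3LYP-D3(BJ)/def2-TZVP 5.7 kcal/mol: 0.2 kcal/mol apart, within the allowance; the allowance is the longer of the span's two sides, so a step beyond the span's nearer end can still lie within the allowance; with nothing added the two barriers lie 0.0 kcal/mol apart; this step is one of the 97 steps counted.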